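I start with the bonds. The step as drawn is `O=C(c1cn[c:7]([N:1]=[N+:2]=[N-:8])[n:3]c1)C(F)(F)F>>O=C(c1cn[c:7]2[n:1][n:2][n:8][n:3]2c1)C(F)(F)F`. N3-N8 forms. C7-N1 gains double-bond character. No bond breaks. I check the connections. The chain N1, N2, N8 is bonded through N1 to C7, and N3 is a ring nitrogen bonded to C7. In the reactant N2 carries a formal plus charge and N8 a formal minus charge. In the product N8 is bonded to N2 and to N3. The product as drawn has a five-membered ring fused to a six-membered ring. The trifluoromethyl group and its carbonyl stay as drawn on both sides. The step drawn here, read from left to right, is an azide-tetrazole ring closure.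

So I have four questions. How high is the saddle point? How far does that number move with the kind of energy? How far does it move with the level on the same geometries? Where does the step end?

I need an energy now. What follows is electronic energy at ωB97M-V/def2-TZVP on geometries from B3LYP-D3(BJ)/def2-SVP in the gas phase wherever nothing else is named, with each barrier counted from the reactant at its lowest located minimum. The calculation places the saddle point at a barrier of 24.5 kcal/mol in electronic energy above the reactant at its lowest located minimum at ωB97M-V/def2-TZVP//B3LYP-D3(BJ)/def2-SVP in the gas phase.

I take the kinds of energy in turn. Zero-point energy is the vibrational energy that a molecule keeps even in its lowest vibrational state. With that term included, I note a barrier of 23.8 kcal/mol in electronic energy with zero-point energy above the reactant at its lowest located minimum at ωB97M-V/def2-TZVP//B3LYP-D3(BJ)/def2-SVP in the gas phase. Going from electronic energy to electronic energy with zero-point energy at B3LYP-D3(BJ)/def2-SVP in the gas phase moves the barrier, counted from the reactant at its lowest located minimum, by 0.7 kcal/mol, which counts as about the same.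

Enthalpy is my next stop. Here I write down a barrier of 23.2 kcal/mol in enthalpy above the reactant at its lowest located minimum at ωB97M-V/def2-TZVP//B3LYP-D3(BJ)/def2-SVP in the gas phase. Going from electronic energy to enthalpy at B3LYP-D3(BJ)/def2-SVP in the gas phase lowers the barrier, counted from the reactant at its lowest located minimum, by 1.3 kcal/mol.

Now free energy. The step costs a barrier of 24.7 kcal/mol in free energy (harmonic, 1 atm) above the reactant at its lowest located minimum at ωB97M-V/def2-TZVP//B3LYP-D3(BJ)/def2-SVP in the gas phase. Going from electronic energy to free energy (harmonic, 1 atm) at B3LYP-D3(BJ)/def2-SVP in the gas phase moves the barrier, counted from the reactant at its lowest located minimum, by 0.2 kcal/mol, which counts as about the same.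

I change the treatment of the low modes, and the saddle point stands at a barrier of 24.5 kcal/mol in free energy (low modes after Grimme, 1 atm) above the reactant at its lowest located minimum at ωB97M-V/def2-TZVP//B3LYP-D3(BJ)/def2-SVP in the gas phase. Going from electronic energy to free energy (low modes after Grimme, 1 atm) at B3LYP-D3(BJ)/def2-SVP in the gas phase moves the barrier, counted from the reactant at its lowest located minimum, by 0.0 kcal/mol, which counts as about the same.

The standard state is the last switch. The harmonic treatment gives a barrier of 24.7 kcal/mol in free energy (harmonic, 1 M) above the reactant at its lowest located minimum at ωB97M-V/def2-TZVP//B3LYP-D3(BJ)/def2-SVP in the gas phase. The low-mode treatment gives a barrier of 24.5 kcal/mol in free energy (low modes after Grimme, 1 M) above the reactant at its lowest located minimum at ωB97M-V/def2-TZVP//B3LYP-D3(BJ)/def2-SVP in the gas phase. Going from electronic energy to free energy (harmonic, 1 M) at B3LYP-D3(BJ)/def2-SVP in the gas phase moves the barrier, counted from the reactant at its lowest located minimum, by 0.2 kcal/mol, which counts as about the same. Going from electronic energy to free energy (low modes after Grimme, 1 M) at B3LYP-D3(BJ)/def2-SVP in the gas phase moves the barrier, counted from the reactant at its lowest located minimum, by 0.0 kcal/mol, which counts as about the same.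

Now I hold the geometries still and turn to the levels. On the geometries optimised at B3LYP-D3(BJ)/def2-SVP, the saddle point's and those of the minima on both sides, the barrier in electronic energy above the reactant at its lowest located minimum in the gas phase comes to 25.2 kcal/mol at B3LYP-D3(BJ)/def2-SVP, 25.6 kcal/mol at M06-2X/6-31G(d), 28.0 kcal/mol at M06-2X/def2-TZVP, 26.3 kcal/mol at ωB97X-D/def2-TZVP and 24.5 kcal/mol at ωB97M-V/def2-TZVP. I take the shifts one at a time. To begin with, in electronic energy in the gas phase, the change from B3LYP-D3(BJ)/def2-SVP to M06-2X/6-31G(d)//B3LYP-D3(BJ)/def2-SVP moves the barrier, counted from the reactant at its lowest located minimum, by 0.4 kcal/mol, which counts as about the same. Then, in electronic energy in the gas phase, the change from B3LYP-D3(BJ)/def2-SVP to M06-2X/def2-TZVP//B3LYP-D3(BJ)/def2-SVP raises the barrier, counted from the reactant at its lowest located minimum, by 2.8 kcal/mol. Finally, in electronic energy in the gas phase, the change from B3LYP-D3(BJ)/def2-SVP to ωB97X-D/def2-TZVP//B3LYP-D3(BJ)/def2-SVP raises the barrier, counted from the reactant at its lowest located minimum, by 1.1 kcal/mol.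

That leaves the end of the path. The step has a reaction energy of 3.3 kcal/mol in electronic energy between the minima at the two ends of the path at ωB97M-V/def2-TZVP//B3LYP-D3(BJ)/def2-SVP in the gas phase. It also has a reaction energy of 8.4 kcal/mol in electronic energy between the minima at the two ends of the path at B3LYP-D3(BJ)/def2-SVP in the gas phase.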